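In `C[N:8](C)[CH2:1][C:3](N)(N)[OH:4]>>C[N:8](C)[C:3](N)(N)[CH2:1][OH:4]`, C3-N8 and C1-O4 are the new bonds to be made, and C3-O4 and C1-N8 are the bonds to be broken. The class of this step gathers steps that start from one molecule, drawn from two public data sets and recomputed alike, in each of which, as here, a carbon-nitrogen bond forms, a carbon-oxygen bond forms, a carbon-nitrogen bond breaks and a carbon-oxygen bond breaks. Of a structure only the changing bonds, and which of them have an atom in common, decide on membership; 10 non-hydrogen atoms is the largest member's size. The reactant is a neutral, open-chain molecule built around two bonded carbons, C1 and C3. C1 is a methylene carbon, and its remaining bond runs to N8. N8 is a tertiary amine nitrogen that carries two methyl groups beside C1. C3 bears no hydrogen: its four neighbours are C1, the hydroxyl oxygen O4 and the nitrogens of two amino groups, each of which has two hydrogens. O4 carries one hydrogen and is bonded to C3 in the reactant. All four bond changes belong to one step, and its reacting atoms C1, N8, C3 and O4 form a ring of four atoms at the saddle point. In the product, C3 bears N8 with its two methyl groups in place of the hydroxyl group, and C1 bears the hydroxyl group through O4 in place of the amine nitrogen. Gas phase, electronic energies, barriers from the minimum at the reactant end of the path; the geometries come from B3LYP-D3(BJ)/def2-SVP. From B3LYP/def2-SVP to B3LYP-D3(BJ)/def2-SVP this step's barrier goes from 83.7 kcal/mol to 83.4 kcal/mol: by -0.3 kcal/mol. Over 107 steps of the class, computed alike, that change has a median of -0.2 kcal/mol; its middle eight tenths run from -0.8 kcal/mol to +0.3 kcal/mol: this step lies inside that span. In the median the class hardly moves, by -0.2 kcal/mol: what matters is the allowance; take the barrier at B3LYP/def2-SVP of a next step computed alike and add the median of its class; the barrier at B3LYP-D3(BJ)/def2-SVP should lie within 0.6 kcal/mol of that: of the steps counted, eight of ten or more bear that out. Taken as it is, this step's barrier at B3LYP/def2-SVP misses the one at B3LYP-D3(BJ)/def2-SVP by 0.3 kcal/mol; adding the median gives 83.5 kcal/mol and leaves 0.1 kcal/mol: within the allowance. This step is itself among the 107 steps counted.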